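A: The forecaster saw the structures, the bonds that change, the level and the medium, and it saw no number of the calculation. The step as drawn: `CC[C:9](=O)[N:4](C)/[CH:8]=[N:6]/c1ccco1>>CC[C:9](=O)[N:6](c1ccco1)/[CH:8]=[N:4]/C`.

B: Read it off for me. What is bonded to what?

A: C9 is the carbonyl carbon of a propanoyl group. On the left it is bonded to N4, which also carries a methyl group and C8. C8 bears one hydrogen and is double-bonded to N6, and N6 carries a furan ring. On the right C9 is bonded to N6, and C8 is double-bonded to N4.

B: So which bonds change?

A: C9-N6 forms and C9-N4 breaks. N4-C8 rises to a double bond, and C8-N6 drops to a single bond. The step drawn here, read from left to right, is a 1,3-shift of an acyl group between the two nitrogens of an amidine.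

B: What did the forecaster make of that, with only the drawing in hand?

A: The forecaster pictured a cyclic arrangement in which C9, N4, C8 and N6 would all be bonded at once. It expected C9 to become roughly tetrahedral while holding two long partial bonds to nitrogen. It reasoned that the amide conjugation with N4 would be lost before the new conjugation with N6 was fully gained. The forecaster concluded that the barrier would come from these costs.

B: And the balance between the two nitrogens?

A: The forecaster thought the furan ring would draw electron density from N6. It reasoned that N6 would be a weaker nucleophile than N4. The amide on N6 should also be less stabilized than the amide on N4. The forecaster judged that the shift should be close to thermoneutral or mildly uphill.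

B: Where would that leave the transition state?

A: It should sit near the middle of the path. C9-N6 should be the longer of the two partial bonds, and C9-N4 should be the shorter. The forecaster guessed one value for the barrier and one for each length.

B: Now the calculation. Take the bond that breaks. How far does it stretch?

A: The calculation starts this bond at a C9-N4 distance of 1.41 Å at the reactant end of the path and stretches it to a C9-N4 distance of 1.85 Å at the transition state. The forecast of 1.95 Å for C9-N4 was 0.10 Å too long, which counts as a hit.

B: And the bond that forms?

A: Computed, the new bond settles at a C9-N6 distance of 1.43 Å at the product end of the path, coming from a C9-N6 distance of 1.79 Å at the transition state. The forecast of 2.02 Å for C9-N6 was 0.23 Å too long.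

B: Set the two side by side for me.

A: C9-N4 at the transition state, 1.85 Å, is longer than C9-N6, 1.79 Å. The forecast that C9-N6 would be the longer of the two does not hold.

B: How far have the four bonds come at that point?

A: The charges are IAO charges and the bond orders are of Wiberg's kind, in the IAO basis, at B3LYP-D3(BJ)/def2-SVP. The two bonds to C9 stand at a C9-N6 bond order of 0.51 at the transition state and a C9-N4 bond order of 0.47. The two amidine bonds show an N4-C8 bond order of 1.55 and a C8-N6 bond order of 1.33.

B: As a share of the whole change?

A: C9-N6 has made 48% of its change in bond order, and C9-N4 has made 57% of its change in bond order. On average the two forming and breaking bonds stand at 53% of their change in bond order. The blind forecast that the transition state would be central holds: this is a central transition state.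

B: Which way do the charges run on the way there?

A: C9 goes from a charge of 0.42 e on C9 at the reactant end of the path to a charge of 0.45 e on C9 at the transition state. N4 goes from a charge of -0.15 e on N4 at the reactant end of the path to a charge of -0.24 e on N4 at the transition state. N6 goes from a charge of -0.32 e on N6 at the reactant end of the path to a charge of -0.25 e on N6 at the transition state.

B: Then the energies. How do the two ends of the path compare?

A: Energies are given in free energy (low modes after Grimme, 1 M) at ωB97M-V/def2-TZVP//B3LYP-D3(BJ)/def2-SVP in the gas phase and a barrier is counted from the minimum at the reactant end of the path, unless something else is named. The step comes to a reaction energy of 9.3 kcal/mol between the minima at the two ends of the path, in free energy (low modes after Grimme, 1 M) at ωB97M-V/def2-TZVP//B3LYP-D3(BJ)/def2-SVP in the gas phase.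

B: Does a continuum medium move the barrier?

A: The barrier, counted from the reactant at its lowest located minimum, moves by 0.9 kcal/mol on the way from the gas phase into the SMD (solvation model based on density) continuum model of acetonitrile, at B3LYP-D3(BJ)/def2-SVP, in electronic energy: the two values count as about the same. For the other medium, the barrier, counted from the reactant at its lowest located minimum, moves by 0.9 kcal/mol on the way from the gas phase into the SMD (solvation model based on density) continuum model of toluene, at B3LYP-D3(BJ)/def2-SVP, in electronic energy: the two values count as about the same.

B: And how high is the barrier itself?

A: Level after level on the same structures (the saddle point and the minima on both sides, from B3LYP-D3(BJ)/def2-SVP), the barrier in free energy (low modes after Grimme, 1 M) above the minimum at the reactant end of the path in the gas phase reads 37.6 kcal/mol at B3LYP-D3(BJ)/def2-SVP, 39.1 kcal/mol at M06-2X/6-311+G(d,p), 39.7 kcal/mol at M06-2X/def2-TZVP, 35.8 kcal/mol at PBE0-D3(BJ)/def2-TZVP and 37.2 kcal/mol at ωB97M-V/def2-TZVP. The blind forecast of 28.0 kcal/mol for the barrier in free energy (low modes after Grimme, 1 M) above the minimum at the reactant end of the path at ωB97M-V/def2-TZVP//B3LYP-D3(BJ)/def2-SVP in the gas phase was 9.2 kcal/mol too low.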